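Look at what sits on the reacting atoms. In `O=[N+]([O-])c1ccc([C:9]#[CH:1])cc1` the alkyne has two different ends: C9 carries the benzene ring, which has a nitro group para to the alkyne, and C1 carries a single hydrogen. In `C[S:7][OH:8]` the sulfur S7 carries a methyl group and the oxygen O8, and O8 carries H8, the one hydrogen that has to move. Written out, the step as drawn is `O=[N+]([O-])c1ccc([C:9]#[CH:1])cc1.C[S:7][OH:8]>>C[S@:7]([C:9](c1ccc([N+](=O)[O-])cc1)=[CH2:1])=[O:8]`. As drawn, from left to right, this step is a syn addition of a sulfenic acid to an alkyne over five centres, giving the vinyl sulfoxide.

Reading the right-hand side against the left, C1-H8 forms, C9-S7 forms and O8-H8 breaks. C1-C9 is drawn triple on the left and double on the right, and S7-O8 single on the left and double on the right. The sulfur lands on C9, the carbon with the ring, and keeps its methyl group and its oxygen. C1 keeps its own hydrogen and takes H8 as well, so it ends as a methylene end. Two bonds form and one breaks in this drawing, and five atoms take part: C1, C9, S7, O8 and H8.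

For the numbers from here on, unless something else is named, an energy here is an electronic energy at B3LYP-D3(BJ)/def2-SVP in the gas phase and a barrier is counted from the complex of the two partners. By bond order is meant the Wiberg bond order in the IAO basis, by charge the IAO charge.

The atoms to watch in the calculation are H8 and S7: the point at 1% of the stretch of the path in which the bonds change has an electronic energy at B3LYP-D3(BJ)/def2-SVP in the gas phase of 6.2 kcal/mol above the complex of the two partners, with 1.93 Å for C1-H8 (bond order 0.06), 2.86 Å for C9-S7 (0.06), 0.98 Å for O8-H8 (0.80).

How high does the path go between its two ends? The calculation gives a barrier of 14.8 kcal/mol at B3LYP-D3(BJ)/def2-SVP in the gas phase, in electronic energy, above the complex of the two partners. Beside it stands a barrier of 18.7 kcal/mol at ωB97M-V/def2-TZVP//B3LYP-D3(BJ)/def2-SVP in the gas phase, in electronic energy, above the complex of the two partners.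

Where does the transition state lie? The transition state lies at 52% of the stretch of the path in which the bonds change.

And how do C1-H8, C9-S7 and O8-H8 stand at that place? The point at 52% of the stretch of the path in which the bonds change has an electronic energy at B3LYP-D3(BJ)/def2-SVP in the gas phase of 14.8 kcal/mol above the complex of the two partners, with 1.47 Å for C1-H8 (bond order 0.35), 2.39 Å for C9-S7 (0.36), 1.14 Å for O8-H8 (0.53).

How far have the bond changes come there? Judged by how far the bond changes have come at the transition state, 39% on average (under 40% early, over 60% late), the transition state is early; the per cent of the stretch says where it lies on the way, which is another measure.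

H8 is the atom shared by two of the changing bonds. Does O8-H8 change ahead of C1-H8, or the other way round? Along the path O8-H8 and C1-H8 change together. O8-H8 and C1-H8 are about equally far along at the transition state.

The third bond to ask about is the one to sulfur. Now C9-S7: C9-S7 has made half of its change by 55% of the stretch of the path in which the bonds change. Along the path the bonds change in one stage.

Back to H8 and S7, with C1 and C9 as their partners: the point at 97% of the stretch of the path in which the bonds change has an electronic energy at B3LYP-D3(BJ)/def2-SVP in the gas phase of 11.5 kcal/mol below the complex of the two partners, with 1.10 Å for C1-H8 (bond order 0.89), 2.01 Å for C9-S7 (0.74), 1.97 Å for O8-H8 (0.05).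

The path goes on beyond the point at 97% of that stretch: the energy there is still 6.4 kcal/mol above the minimum at the product end of the path. The step has a reaction energy of -17.9 kcal/mol at B3LYP-D3(BJ)/def2-SVP in the gas phase, in electronic energy, between the minima at the two ends of the path.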